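Bonds to make and break in `[H]/[N:3]=[CH:1]/[C:2](C)=[CH:6]\C.O[CH3:9]>>C[CH:6](/[C:2](C)=[CH:1]\[NH2:3])[CH2:9]O`: C6-C9 and N3-H9 form, C9-H9 breaks. A class here gathers steps in which the same bonds change; in this step a carbon-carbon bond forms, a hydrogen-nitrogen bond forms, a carbon-hydrogen bond breaks, a carbon-carbon single bond becomes a double bond, a carbon-carbon double bond becomes a single bond and a carbon-nitrogen double bond becomes a single bond; its fellow members are steps that start from two molecules, from a public data set, recomputed here. The sorting looks at the changing bonds and at which of them share an atom, at nothing beyond in the molecules; the members hold up to 9 non-hydrogen atoms.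

One molecule is a conjugated imine. N3 is double-bonded to C1, C1 is singly bonded to C2, and C2 is double-bonded to C6, giving a chain of four heavy atoms with N3 and C6 at its ends. N3 carries one hydrogen, C1 carries one hydrogen, C2 bears a methyl group, and C6 bears a hydrogen and a methyl group. The other molecule is methanol: C9 carries the hydroxyl group and three hydrogens, and H9 is one of those three. H9 goes to N3, and C9 goes to C6, so methanol adds across the two ends of the chain. Along the chain, N3-C1 drops to a single bond, C2-C1 rises to a double bond and C6-C2 drops to a single bond. At the saddle point the reacting atoms C6, C9, H9, N3, C1 and C2 form a ring of six atoms. The product is an enamine: N3 now bears two hydrogens, the former H9 among them, and C6 now bears a hydroxymethyl group through C9.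

On geometries from B3LYP-D3(BJ)/def2-SVP throughout: electronic energies in the gas phase, with barriers from the separated molecules. Between B3LYP/def2-SVP and B3LYP-D3(BJ)/def2-SVP this step's barrier moves by -6.2 kcal/mol: from 50.3 kcal/mol to 44.1 kcal/mol. For that change the class's median is -6.1 kcal/mol over 51 steps computed alike; eight of ten lie between -7.5 kcal/mol and -5.0 kcal/mol; this step lies inside that span. The barrier at B3LYP-D3(BJ)/def2-SVP of a next step computed alike is estimated by its barrier at B3LYP/def2-SVP with the class's median added, give or take 1.4 kcal/mol: eight of ten or more of the counted steps lay inside. On this step itself the barrier at B3LYP/def2-SVP lies 6.2 kcal/mol from the one at B3LYP-D3(BJ)/def2-SVP; the median added brings it to 44.2 kcal/mol, 0.1 kcal/mol away: within the allowance. This step is one of the 51 steps counted.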